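Read the drawing first: `[C@H]1([C@H]([C@@H](Sc2ccccc2)O[C@@H]([C@H]1O)CO)[NH2+:3][C@@]([O-:1])(C)Oc1ccccc1)O.[O:10]=[c:2]1cccc[nH:5]1>>c1cc(ccc1)S[C@@H]1[C@@H]([C@H]([C@@H]([C@@H](CO)O1)O)O)[NH:3][C@@]([OH:1])(C)Oc1ccccc1.[OH:10][c:2]1[n:5]cccc1`. In the substrate, O1 carries the negative charge and N3 the positive one. Both sit on one carbon, which also bears a methyl group and a phenoxy group. N3 holds H3 and a carbon of a six-membered ring with one ring oxygen, and a neighbouring ring carbon carries a phenylthio group. In the pyridone, N5 holds H5 and sits next to C2, which carries O10 as a carbonyl oxygen. Two bonds must form, O1-H5 and H3-O10, and two must break, N3-H3 and N5-H5. On the right of the arrow, O1 is a hydroxyl oxygen, N3 is a neutral amine nitrogen and N5 has lost its hydrogen. O10-C2 drops to a single bond.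

The step is a proton relay through 2-pyridone that turns a zwitterionic tetrahedral adduct into the neutral one.

Now what one would expect from these structures. The forecaster reasoned that the charge separation in the substrate would be very costly. It expected that removing both charges would release a great deal of energy. It expected the reactants to sit on a shallow shelf. It thought the barrier should be mostly the cost of compressing the ring and moving H3. The forecaster pictured a concerted and strongly asynchronous transfer. It reasoned that the very basic alkoxide would pull H5 largely onto O1. It argued that the resulting pyridonate character would make O10 a much better base. The saddle point should then mainly describe H3 in flight. The forecaster reasoned that a strongly downhill step should make this transfer somewhat early, with H3 closer to N3 than to O10.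

On to the geometry, picture by picture. In the reactants, the two bonds that break show N3-H3 of length 1.05 Å at the path's reactant end and an N5-H5 distance of 1.05 Å at the reactant end. The optimised saddle point has 1.14 Å for O1-H5 and 1.43 Å for H3-O10 and 1.13 Å for N3-H3 and 1.37 Å for N5-H5 at the transition state. In the products, the two new bonds show O1-H5 measuring 1.00 Å at the product end of the path and an H3-O10 distance of 1.00 Å at the end of the path.

The blind forecast of 1.18 Å for N3-H3 at the saddle is 0.05 Å longer than the calculated value. For the bond that forms on the pyridone's oxygen, the guess of 1.36 Å for H3-O10 is 0.07 Å shorter than the calculated value.

Next, the bond orders. GFN2-xTB provided the Wiberg bond orders. The two bonds that form show an O1-H5 bond order of 0.53 in the transition state and an H3-O10 bond order of 0.24. The two that break show an N3-H3 bond order of 0.64 and an N5-H5 bond order of 0.34. Inside the pyridone ring's carbonyl unit, the calculation gives an O10-C2 bond order of 1.36.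

How high is the climb? The measure is gas-phase electronic energy, from the minimum at the start of the path, unless noted; at the reactant end the molecules form a single complex. The neural network potential OrbMol v2 supplied the structures and energies. The step has a 5.7 kcal/mol barrier. The blind forecast of 3.0 kcal/mol for the barrier lies 2.7 kcal/mol under the calculated value. The path was followed from a single starting conformer.

Where does the step stop? The computation gives a -2.0 kcal/mol reaction energy, between the minima at either end, where the products stay together as one complex. At this level, and between these minima, the step releases less energy than the forecaster expected. The potential stands in for ωB97M-V with def2-TZVPD. To match DFT on steps of this kind, the energy of the saddle point was lowered by three tenths of a kcal/mol.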